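`CO/[CH:1]=[CH:5]/COC/[CH:6]=[CH:7]/[CH:9]=[CH:3]/F`

Let us start at the ends of the chain, with what is on the board: a methoxy group sits on C1, a fluorine sits on C3, and two methylene groups with an oxygen between them link C5 to C6. The step as drawn is `CO/[CH:1]=[CH:5]/COC/[CH:6]=[CH:7]/[CH:9]=[CH:3]/F>>CO[C@@H:1]1[C@H:5]2COC[C@@H:6]2[CH:7]=[CH:9][C@@H:3]1F`.

As drawn, from left to right, this step is an intramolecular Diels-Alder reaction.

We read the bonds off the two sides. C6-C5 and C3-C1 form, C6-C7, C9-C3 and C5-C1 each drop to a single bond, and C7-C9 rises to a double bond. The product carries a six-membered carbon ring and, sharing C5 and C6 with it, a five-membered ring that holds the oxygen.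

The saddle point and the minima on both sides are optimised at B3LYP-D3(BJ)/def2-SVP, and the saddle point has a trans ring fusion. Every other level we discuss is a single point on those structures. Two questions are open. How high is the barrier at the level of the geometry? And how far does that number differ at each of the other levels?

Before any number we fix the convention: energies are given in electronic energy at B3LYP-D3(BJ)/def2-SVP in the gas phase and a barrier is counted from the reactant at its lowest located minimum, unless something else is named.

We take the shifts one at a time, starting with one functional and a change of basis set. Going from B3LYP-D3(BJ)/def2-SVP to B3LYP-D3(BJ)/6-31G(d)//B3LYP-D3(BJ)/def2-SVP, in electronic energy in the gas phase, moves the barrier, counted from the reactant at its lowest located minimum, by 0.7 kcal/mol: the two values count as about the same. Now a further basis set: going from B3LYP-D3(BJ)/def2-SVP to B3LYP-D3(BJ)/def2-TZVP//B3LYP-D3(BJ)/def2-SVP, in electronic energy in the gas phase, raises the barrier, counted from the reactant at its lowest located minimum, by 2.7 kcal/mol. Then we take another functional on the basis set we started from: going from B3LYP-D3(BJ)/def2-SVP to ωB97X-D/def2-SVP//B3LYP-D3(BJ)/def2-SVP, in electronic energy in the gas phase, raises the barrier, counted from the reactant at its lowest located minimum, by 3.4 kcal/mol. That same functional also comes with one more basis set: going from B3LYP-D3(BJ)/def2-SVP to ωB97X-D/6-311+G(d,p)//B3LYP-D3(BJ)/def2-SVP, in electronic energy in the gas phase, raises the barrier, counted from the reactant at its lowest located minimum, by 5.1 kcal/mol.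

Now the barriers themselves, in the same order. We begin where the structures were optimised, and the calculation gives a barrier of 29.4 kcal/mol at B3LYP-D3(BJ)/def2-SVP in the gas phase, in electronic energy, above the reactant at its lowest located minimum. The first single point carries a barrier of 28.7 kcal/mol at B3LYP-D3(BJ)/6-31G(d)//B3LYP-D3(BJ)/def2-SVP in the gas phase, in electronic energy, above the reactant at its lowest located minimum. Next on the board goes a barrier of 32.1 kcal/mol at B3LYP-D3(BJ)/def2-TZVP//B3LYP-D3(BJ)/def2-SVP in the gas phase, in electronic energy, above the reactant at its lowest located minimum. After it we write a barrier of 32.8 kcal/mol at ωB97X-D/def2-SVP//B3LYP-D3(BJ)/def2-SVP in the gas phase, in electronic energy, above the reactant at its lowest located minimum. The line closes with a barrier of 34.5 kcal/mol at ωB97X-D/6-311+G(d,p)//B3LYP-D3(BJ)/def2-SVP in the gas phase, in electronic energy, above the reactant at its lowest located minimum.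

What about the far end of the path? For the whole step we start with a -26.5 kcal/mol reaction energy at B3LYP-D3(BJ)/def2-SVP in the gas phase, in electronic energy, between the reactant and the product, each at its lowest located minimum. The first single point carries a -27.6 kcal/mol reaction energy at B3LYP-D3(BJ)/6-31G(d)//B3LYP-D3(BJ)/def2-SVP in the gas phase, in electronic energy, between the reactant and the product, each at its lowest located minimum. Next on the board goes a -21.7 kcal/mol reaction energy at B3LYP-D3(BJ)/def2-TZVP//B3LYP-D3(BJ)/def2-SVP in the gas phase, in electronic energy, between the reactant and the product, each at its lowest located minimum. After it we write a -34.3 kcal/mol reaction energy at ωB97X-D/def2-SVP//B3LYP-D3(BJ)/def2-SVP in the gas phase, in electronic energy, between the reactant and the product, each at its lowest located minimum. The line closes with a -31.4 kcal/mol reaction energy at ωB97X-D/6-311+G(d,p)//B3LYP-D3(BJ)/def2-SVP in the gas phase, in electronic energy, between the reactant and the product, each at its lowest located minimum.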